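`COc1cccc([C-:7]([CH:8]=[CH2:5])[N+:4]#[C:6]C)c1`

Question: what does exchanging the methoxy group on C7 for a 3-methoxyphenyl group do to the barrier of this ring closure, and what differs at its transition state?

Both reactions share the same reacting chain of C5, C8, C7, N4 and C6, with a negative formal charge on C7, a positive formal charge on N4, a triple bond between N4 and C6, a double bond between C8 and C5, and a methyl group on C6. The 3-methoxyphenyl member is drawn as `COc1cccc([C-:7]([CH:8]=[CH2:5])[N+:4]#[C:6]C)c1>>COc1cccc([C:7]2=[CH:8][CH2:5][C:6](C)=[N:4]2)c1`, and the methoxy member as `CO[C-:7]([CH:8]=[CH2:5])[N+:4]#[C:6]C>>CO[C:7]1=[CH:8][CH2:5][C:6](C)=[N:4]1`. In each, C6-C5 forms, N4-C6 drops to a double bond, C8-C5 drops to a single bond and C7-C8 rises to a double bond. Each product holds a five-membered ring.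

The group on C7 is the one difference. C7 is neither end of the new bond: it stands two bonds away from C5 through C8, and two bonds away from C6 through N4. It does belong to C7-C8, one of the bonds that change. How high is the barrier with each group, what differs between the two transition states, and where does each step end?

Barriers are counted from the reactant at its lowest located minimum; unless something else is named they are given in electronic energy, in the gas phase, at ωB97M-V/def2-TZVP//B3LYP-D3(BJ)/def2-SVP. In the calculation, going from the methoxy member to the 3-methoxyphenyl member raises the barrier in electronic energy above the reactant at its lowest located minimum at ωB97M-V/def2-TZVP//B3LYP-D3(BJ)/def2-SVP in the gas phase by 1.2 kcal/mol, from 7.8 kcal/mol to 9.0 kcal/mol.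

Now the two transition states, and with them the charges: the charges are IAO charges and the bond orders are of Wiberg's kind, in the IAO basis, at B3LYP-D3(BJ)/def2-SVP. On the path from reactant to product, the transition state is early in both members. The new bond C6-C5 has two ends, and each can be compared across the pair. At the end that carried the double bond to C8, the charge on C5 at the transition state of the methoxy member, -0.29 e, is more positive than that at the transition state of the 3-methoxyphenyl member, -0.32 e. At the end that carried the triple bond to N4, the charge on C6 at the transition state of the 3-methoxyphenyl member, 0.07 e, is more positive than that at the transition state of the methoxy member, 0.01 e.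

Where does each step end? Once the ring has closed, the reaction energy in electronic energy between the separate, relaxed molecules of the two sides at ωB97M-V/def2-TZVP//B3LYP-D3(BJ)/def2-SVP in the gas phase for the 3-methoxyphenyl member, -52.5 kcal/mol, is higher than that for the methoxy member, -54.4 kcal/mol. For comparison with the first pair of barriers, the barrier in electronic energy above the reactant at its lowest located minimum at B3LYP-D3(BJ)/def2-SVP in the gas phase for the 3-methoxyphenyl member, 11.7 kcal/mol, is higher than that for the methoxy member, 10.1 kcal/mol.

Does the charge on C6 at the transition state go along with the barrier in this pair?

In this pair the lower barrier in electronic energy above the reactant at its lowest located minimum at ωB97M-V/def2-TZVP//B3LYP-D3(BJ)/def2-SVP in the gas phase goes with the less positive charge on C6 at the transition state.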